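`Clc1cccc(-c2cc[c:1]([N:6]=[N+:5]=[N-:2])[n:8]c2)c1`

What sits on the reacting atoms? C1 is a carbon of a pyridine ring, and it carries an azide group through N6. N8 is the ring nitrogen bonded directly to C1. The azide chain runs N6, N5, N2, with N2 at its free end; N5 bears a formal positive charge and N2 a formal negative one. The chlorophenyl group stands on the ring carbon opposite C1, with its chlorine meta to the link, and it is bonded to none of these atoms. Besides C1, N8 and the carbon with the chlorophenyl group, the ring holds three carbons, each with one hydrogen.

What is asked of these atoms? The reaction as drawn is `Clc1cccc(-c2cc[c:1]([N:6]=[N+:5]=[N-:2])[n:8]c2)c1>>Clc1cccc(-c2cc[c:1]3[n:6][n:5][n:2][n:8]3c2)c1`.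

Does anything enter or leave? Reactant and product hold the same atoms, so this is an isomerisation.

Which new bond appears? N8-N2 forms, joining the free end of the azide to the ring nitrogen. N8 has two neighbours in the reactant, C1 and a ring carbon, and three in the product, with N2 as the new one.

What becomes of the rest of the chain? C1-N6 gains double-bond character, and the product as drawn carries no formal charges.

What ring results? The product holds a five-membered ring of one carbon and four nitrogens. It shares a carbon-nitrogen bond with the six-membered ring, which still carries the chlorophenyl group.

No structure was relaxed in a solvent: each number there rests on single points at the gas-phase geometries and is set against the gas phase; energies are electronic, at B3LYP-D3(BJ)/def2-SVP, the barrier counted from the minimum at the reactant end of the path; 0.5 kcal/mol or less counts as about the same. The calculation gives this ring closure a barrier of 20.8 kcal/mol in the gas phase. In acetonitrile the conductor-like model lowers the barrier by 1.5 kcal/mol and SMD lowers it by 2.3 kcal/mol. In toluene the conductor-like model lowers the barrier by 0.7 kcal/mol and SMD lowers it by 1.4 kcal/mol. Of the two solvents in the conductor-like model, acetonitrile gives the lower barrier, by 0.8 kcal/mol.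

Charges are IAO charges. The labelled atoms are C1, the ring carbon bearing the azide, N8, the ring nitrogen beside it, and the azide nitrogens N6, N5 and N2; at them N8-N2 forms, C1-N6 gains double-bond character and N5-N2 loses bond order. Signs aside, the labelled atoms bear 0.38 e less charge at the transition state than at the reactant end of the path. Of every 100 steps computed alike whose labelled atoms bear over 0.10 e less charge, signs aside, at the transition state, acetonitrile in the conductor-like model lowers the barrier in 31, leaves it about the same in 35 and raises it in 34: this step is one of the 31 with the lower barrier; in SMD acetonitrile lowers this step's barrier.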